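`C/[C:4](C(=[OH+])[CH:9]=[CH2:2])=[CH:7]\C(F)(F)F`

Take a look at this cation with me, and start with what the drawing hands you. At the centre of the chain stands a carbon double-bonded to an oxygen, and that oxygen carries a hydrogen and the positive charge. The central carbon has two arms. On one side you find C9, joined by a double bond to the methylene end C2. On the other side you find C4. What sits on C4? A methyl group, and a double bond to C7. What sits on C7? A hydrogen and the trifluoromethyl group. So C2 and C7 stand at the two ends of a chain of five carbons, and the fluorinated group sits on one of those ends.

Here is the step as drawn: `C/[C:4](C(=[OH+])[CH:9]=[CH2:2])=[CH:7]\C(F)(F)F>>C[C:4]1=C(O)[CH+:9][CH2:2][C@@H:7]1C(F)(F)F`. As drawn, from left to right, this step is a Nazarov cyclisation.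

For the bonds, note that bond orders are Wiberg bond orders in the IAO basis. The product as drawn holds a five-membered ring. Read the drawing and you see that C2-C7 forms and closes that ring. C2-C9 drops to a single bond, and C4-C7 drops to a single bond. C4 now has its double bond to the carbon that bears the oxygen, and that oxygen is a neutral hydroxyl group. The formal positive charge stands on C9, and C7 is drawn with a defined configuration.

Now let us walk along the path, and you need the convention for that: energies are given in electronic energy at B3LYP-D3(BJ)/def2-SVP in the gas phase, unless something else is named, and a barrier is counted from the minimum at the reactant end of the path. How far apart do you find C2 and C7 at a point on the path? 24% into the stretch of the path in which the bonds change, the electronic energy at B3LYP-D3(BJ)/def2-SVP in the gas phase stands at 9.5 kcal/mol above the minimum at the reactant end of the path; C2-C7 is 2.48 Å long (bond order 0.16).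

Where does the transition state lie? The transition state comes at 48% of the stretch of the path in which the bonds change. How high is the barrier? The calculation gives a barrier of 12.5 kcal/mol in electronic energy above the minimum at the reactant end of the path at B3LYP-D3(BJ)/def2-SVP in the gas phase, and beside it stands a barrier of 13.6 kcal/mol in electronic energy above the minimum at the reactant end of the path at ωB97M-V/def2-TZVP//B3LYP-D3(BJ)/def2-SVP in the gas phase.

How far has the bond change come at that saddle point? Judged by how far the bond change has come at the transition state, 35% (under 40% early, over 60% late), the transition state is early; the per cent of the stretch says where it lies on the way, which is another measure. The path has a single stage. And where along the path does C2-C7 reach the midpoint of its change? C2-C7 is half changed at 58% of the stretch of the path in which the bonds change.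

Now turn to C2-C7 once more, at a point on the far side of the saddle. 97% into the stretch of the path in which the bonds change, the electronic energy at B3LYP-D3(BJ)/def2-SVP in the gas phase stands at 8.1 kcal/mol below the minimum at the reactant end of the path; C2-C7 is 1.60 Å long (bond order 0.93).

At 97% of that stretch the path is not yet at its end: the energy there lies 8.4 kcal/mol above the minimum at the product end of the path. The calculation gives a reaction energy of -16.5 kcal/mol in electronic energy between the minima at the two ends of the path at B3LYP-D3(BJ)/def2-SVP in the gas phase.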